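An aldehyde group and a methyl group both sit on the same carbon of an epoxide ring: `O=[CH:5][C@:4]1([CH3:3])CO1>>C1O[C:4]1=[CH2:3].O=[CH2:5]`. What changes in this step is this: a carbon-hydrogen bond forms, a carbon-carbon bond breaks, a carbon-hydrogen bond breaks and a carbon-carbon single bond becomes a double bond; the class of this step holds steps that start from one molecule, taken from two public data sets and computed anew, that share one pattern of such changes with it. Membership goes by the changing bonds and by which of them share an atom, not by what else the molecule bears; the largest member has 10 non-hydrogen atoms. The reactant, `[CH3:3][C@@:4]1([CH:5]=O)CO1`, is a small molecule with a three-membered ring of two carbons and one oxygen. C4 is the ring carbon that carries both substituents: its methyl carbon is C3 and its aldehyde carbon is C5. The other ring carbon is a methylene group, and C4 has no hydrogen of its own. C3 bears three hydrogens, one of them H3, and C5 bears one hydrogen and a double bond to oxygen. The hydrogen H3 passes from the methyl carbon to the aldehyde carbon: C3-H3 breaks and C5-H3 forms. C4-C5 breaks as well, and C3-C4 rises to a double bond. At the saddle point the reacting atoms C3, C4, C5 and H3 form a ring of four atoms. The products are formaldehyde, in which C5 now bears two hydrogens, and an epoxide whose ring carbon C4 now carries a methylene end, C3. On geometries from B3LYP-D3(BJ)/def2-SVP throughout: electronic energies in the gas phase, with barriers from the minimum at the reactant end of the path. From M06-2X/def2-TZVP to ωB97M-V/def2-TZVP this step's barrier goes from 95.1 kcal/mol to 95.2 kcal/mol: by +0.1 kcal/mol. For that change the class's median is +0.2 kcal/mol over 309 steps computed alike; eight of ten lie between -1.6 kcal/mol and +1.3 kcal/mol; this step lies inside that span. A small median move, +0.2 kcal/mol: what counts on a next step of this class computed alike is the allowance, 1.8 kcal/mol around the barrier at M06-2X/def2-TZVP with the median added: it held in eight of ten or more of these steps. Two distances for this step: 0.1 kcal/mol between its barriers at M06-2X/def2-TZVP and at ωB97M-V/def2-TZVP as they stand, 0.1 kcal/mol once the median is added (95.3 kcal/mol): the latter is within the allowance. This step is itself among the 309 steps counted.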